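`[Au+:5]<-1(<-[P:3](c2ccccc2)(C)C)<-[C:1](C)#[C:2]1c1c([NH2:4])nc(n(c1)[C@H]1C[C@H](CO)SC1)=O`

The organic partner is a cytosine nucleoside with a propynyl arm on its pyrimidinone ring and a sulfur-containing sugar ring on the ring nitrogen, and Au5 holds that arm side-on through C1 and C2. Here is the step, starting from that cytosine nucleoside complex: `[Au+:5]<-1(<-[P:3](c2ccccc2)(C)C)<-[C:1](C)#[C:2]1c1c([NH2:4])nc(n(c1)[C@H]1C[C@H](CO)SC1)=O>>[Au:5](<-[P:3](C)(C)c1ccccc1)[C:2]1c2cn(c(nc2[NH2+:4][C:1]=1C)=O)[C@@H]1CS[C@@H](CO)C1`. C1 carries a methyl group, while C2 sits on the pyrimidinone ring beside the carbon bearing the amino nitrogen N4. What happens here is the closure of a five-membered ring by a neighbouring heteroatom on a gold-bound alkyne. The ligands of Au5 at the start include dimethylphenylphosphine. Energies and coordinates stem from a neural network potential, OrbMol v2. In the drawing C1-N4 forms, and Au5-C1 breaks. The system is a cation with one charge, treated without a counterion.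

The forecaster was given the drawing, the kind of step, the method and a note on the starting form, but no number. The forecaster took N4 as a poor attacker on C1, the methyl-bearing end of the alkyne, with Au5 left bound at C2 alone. It reasoned that the small, strongly donating phosphine made the metal a moderately soft acid that slipped readily toward C2, with bulk playing almost no part. The forecaster judged that the electrons of N4 were tied up in the electron-poor pyrimidinone ring, much as in an amide, and that the almost linear alkyne had to bend hard across a tight approach. It reasoned that the methyl on C1 gave a small help, stabilising positive charge there while adding a little hindrance. With no base at hand, N4 kept both hydrogens as a localised ammonium, poorly stabilised beside the spread-out gold-alkyne cation, and the forecaster called the step clearly uphill. From an uphill step the forecaster expected a late saddle point, with the new bond well advanced, gold largely slipped from C1, and a barrier only moderately above the reaction energy.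

OrbMol v2 aims to copy ωB97M-V/def2-TZVPD, and a small network taught at that level on similar steps corrected its electronic energies. Zero-point energy is left out of the electronic energies. Values are gas-phase electronic energy, counted from the first minimum. The step crosses a 26.6 kcal/mol barrier. The path was followed from a single initial conformer. The second minimum sits 9.0 kcal/mol above the first. The final form then sits behind 17.6 kcal/mol for the reverse step.

C1-N4 passes from 2.23 Å at the top of the barrier to 1.53 Å in the final form. Au5-C1 reads 2.88 Å at the top of the barrier, against 2.28 Å in the starting form and 3.11 Å in the final form. Au5-C2 is 2.31 Å in the starting form, 2.10 Å at the top of the barrier and 2.07 Å in the final form. C2-C1 comes to 1.27 Å at the top of the barrier, against 1.23 Å in the starting form and 1.34 Å in the final form. The angle Au5-C2-C1 runs from 73° through 115° at the top of the barrier to 131°. The angle P3-Au5-C2 passes from 171° at the top of the barrier to 173° in the final form.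

Now the verdicts. On the barrier the forecaster said 27.0 kcal/mol, which is 0.4 kcal/mol too high. The guess for the end minus the start, 17.0 kcal/mol, proved 8.0 kcal/mol too high. The guess for C1-N4 in the transition state, 1.80 Å, proved 0.43 Å too short. The guess for Au5-C1 in the transition state, 2.80 Å, ended up 0.08 Å too short.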